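A forecaster saw the two molecules as drawn, the bonds that change, the level, the medium and what was asked. It saw no number of the calculation, neither an energy nor a length nor a bond order. The step as drawn is `C=C/[CH:6]=[N+:4](/C)[CH2-:9].C[C:7]#[C:8]c1ccoc1>>C=C[C@H:6]1[N:4](C)[CH2:9][C:7](C)=[C:8]1c1ccoc1`. As drawn, from left to right, this step is a 1,3-dipolar cycloaddition of an azomethine ylide to an alkyne. Partner A is `C=C/[CH:6]=[N+:4](\[CH2-:9])C`, which bears N4, C6 and C9, and partner B is `C[C:7]#[C:8]c1ccoc1`, which bears C7 and C8.

In partner A, N4 carries a methyl group and the formal positive charge. N4 is double-bonded to C6, which carries a vinyl group, and single-bonded to C9, a methylene end with the formal negative charge. In partner B, C7 and C8 are joined by a triple bond, with a methyl group on C7 and a furan ring on C8. Two bonds form, C6-C8 and C9-C7, and they close a five-membered ring of N4, C6, C8, C7 and C9. In the product, C6-N4 drops to a single bond and C8-C7 is a double bond. C7 keeps its methyl group, C8 keeps its furan ring, and C6 keeps its vinyl group. C9 is now a ring methylene between N4 and C7, and N4 bears no formal charge.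

From these structures the forecaster reasoned that partner B carried no strong electron-withdrawing group. Partner B should therefore be a sluggish partner for partner A. The forecaster judged that partner A was a high-lying and reactive dipole. The barrier was expected to come from the balance of these two judgements. The forecaster reasoned that C9 carried most of the negative charge. The vinyl group on C6 was thought to delocalise charge. Attack at C7 would put developing negative character on C8, where the furan ring could stabilise it. Both effects should push C9-C7 to form ahead of C6-C8, so the forecaster expected C9-C7 to be the shorter of the two at the saddle point. C6-C8 should trail it there. The forecaster thought that the alkyne would be deformed only in part at the saddle point. The forming bonds were expected to be long compared with their final lengths. The forecaster concluded that the transition state would be central.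

The height of the climb is the next question. Unless the sentence names something else, read every energy as enthalpy at ωB97M-V/def2-TZVP on geometries from B3LYP-D3(BJ)/def2-SVP in the gas phase and every barrier as measured from the separated molecules. The calculation gives a barrier of 3.0 kcal/mol at ωB97M-V/def2-TZVP//B3LYP-D3(BJ)/def2-SVP in the gas phase, in enthalpy, above the separated molecules. The blind forecast of 18.0 kcal/mol for the barrier in enthalpy above the separated molecules at ωB97M-V/def2-TZVP//B3LYP-D3(BJ)/def2-SVP in the gas phase was 15.0 kcal/mol too high. Across the whole step it has a reaction energy of -77.7 kcal/mol at ωB97M-V/def2-TZVP//B3LYP-D3(BJ)/def2-SVP in the gas phase, in enthalpy, between the separate, relaxed molecules of the two sides.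

The frontier orbitals of the separate partners come next. The computed values place the HOMO of partner A at -4.2 eV at B3LYP-D3(BJ)/def2-SVP and the LUMO of partner A at -0.9 eV at B3LYP-D3(BJ)/def2-SVP. For the alkyne they place the HOMO of partner B at -6.1 eV at B3LYP-D3(BJ)/def2-SVP and the LUMO of partner B at -0.3 eV at B3LYP-D3(BJ)/def2-SVP. Between the two partners, the gap from the HOMO of partner B to the LUMO of partner A at B3LYP-D3(BJ)/def2-SVP, 5.2 eV, is larger than the gap from the HOMO of partner A to the LUMO of partner B at B3LYP-D3(BJ)/def2-SVP, 4.0 eV.

Two distances describe the ring closure, each set here against its length in the product. The optimised structures have C6-C8 at 1.52 Å at the product end of the path and C6-C8 at 2.83 Å at the transition state. The forecast of 2.45 Å for C6-C8 was 0.38 Å too short. The other forming bond appears as C9-C7 at 1.51 Å at the product end of the path and C9-C7 at 2.29 Å at the transition state. The forecast of 2.18 Å for C9-C7 was 0.11 Å too short, which counts as a hit.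

Bond orders take up the same question from the side of bonding. By bond order is meant the Wiberg bond order in the IAO basis, by charge the IAO charge, at B3LYP-D3(BJ)/def2-SVP. On that scale the saddle point has a bond order of 0.10 for C6-C8 at the transition state and a bond order of 0.28 for C9-C7. The bonds already present in the partners show a bond order of 1.29 for C6-N4, a bond order of 2.47 for C8-C7 and a bond order of 1.30 for N4-C9.

How far have the forming bonds come? C6-C8 stands at 10% of its change in bond order, and C9-C7 stands at 27% of its change in bond order. At the transition state, C6-C8 is less advanced than C9-C7. As for the sequence, along the path C9-C7 changes before C6-C8. Seen as a whole, the path runs in one stage. The two forming bonds have made 18% of their change in bond order on average at the transition state. On the position of the saddle point along the path, the blind forecast that the transition state would be central does not hold: this is an early transition state.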